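Let us put on the board what the forecaster could see, and what stayed hidden from it. It had the two drawn structures, `COC[CH2:9]/[CH:6]=[CH:8]\[CH:3]=[CH2:1]` and `COC/[CH:9]=[CH:6]/[CH:8]=[CH:3]\[CH3:1]`, the bonds that change, the method and the medium. It had no energy, no length, no bond order.

We read the drawing ourselves before anything else. C9 is a saturated carbon that carries H9 and, next to it, the methoxymethyl arm. From C9 the chain runs through C6, C8 and C3 out to the terminal methylene carbon C1. In the product the former H9 sits on C1, which has become a methyl group. H9-C9 breaks and H9-C1 forms. C9-C6 rises to a double bond, C6-C8 drops to a single bond, C8-C3 rises to a double bond and C3-C1 drops to a single bond. The hydrogen crosses from one end of the five-carbon chain to the other while both double bonds move over by one position.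

Now the forecast. The forecaster reasoned that this is a thermal hydrogen shift across a conjugated diene, passing through a cyclic arrangement of the five carbons and the migrating hydrogen. It reasoned that the hydrogen must travel between two carbons while the diene is bent out of its flat shape, and that this should cost energy. The forecaster thought that the methoxymethyl arm is not conjugated with the diene, so it expected the group to change the barrier only slightly, putting it somewhat under that of the unsubstituted parent. For the geometry, the forecaster pictured the hydrogen shared between C1 and C9. It reasoned that C9 should cope somewhat better with developing electron deficiency, so the breaking bond should be the shorter of the two partial bonds. The forecaster judged that the product diene should be a little more stable, and it concluded that the saddle point would be central.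

We turn to the calculation and begin with the geometry around H9. At the start we have H9-C9 measuring 1.10 Å at the reactant end of the path. The optimised saddle point shows H9-C1 measuring 1.45 Å at the transition state. On that forming bond, the forecast of 1.45 Å for H9-C1 came out exactly right, which counts as a hit. The other partial bond comes out as H9-C9 measuring 1.44 Å. The forecast of 1.40 Å for H9-C9 came out 0.04 Å too short, which counts as a hit.

How far has each bond come? A convention is needed here: the bond orders are of Wiberg's kind, in the IAO basis and the charges are IAO charges, at B3LYP-D3(BJ)/def2-SVP. In those terms H9-C1 has covered 48% of the way to its product bond order at the transition state, and H9-C9 has covered 51% of the way to its product bond order. The carbon chain at the same point has a C9-C6 bond order of 1.35, a C6-C8 bond order of 1.47 and a C8-C3 bond order of 1.45, and at its end we find a C3-C1 bond order of 1.40. As for where the saddle point lies along the way, the blind forecast that the transition state would be central holds: the saddle point is central.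

What remains is the height of the climb. A word on bookkeeping: energies are given in electronic energy at ωB97M-V/def2-TZVP//B3LYP-D3(BJ)/def2-SVP in the gas phase, unless something else is named, and a barrier is counted from the reactant at its lowest located minimum. The calculation finds a 37.1 kcal/mol barrier in electronic energy above the reactant at its lowest located minimum at ωB97M-V/def2-TZVP//B3LYP-D3(BJ)/def2-SVP in the gas phase. Against this number, the blind forecast of 34.0 kcal/mol for the barrier in electronic energy above the reactant at its lowest located minimum at ωB97M-V/def2-TZVP//B3LYP-D3(BJ)/def2-SVP in the gas phase came out 3.1 kcal/mol too low.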